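In `C[C:9](N[CH:5]=[O:6])=[CH2:8]>>C[C@:9]12N[C@H:5]1[O:6][CH2:8]2`, C9-C5 and C8-O6 form, while C9-C8 and C5-O6 each drop to a single bond. In this step, as in every member of its class, a carbon-carbon bond forms, a carbon-oxygen bond forms, a carbon-carbon double bond becomes a single bond and a carbon-oxygen double bond becomes a single bond; the members are steps that start from one molecule, all from a public data set and recomputed here. Membership goes by the changing bonds and by which of them share an atom, not by what else the molecule bears; the largest member has 9 non-hydrogen atoms. The reactant `[CH2:8]=[C:9](C)N[CH:5]=[O:6]` is an open-chain formamide of six non-hydrogen atoms. Its nitrogen carries one hydrogen and links two units: a formyl group, made up of C5, its hydrogen and O6, and an alkene unit. In that alkene C9 is the substituted end, bearing a methyl group and the nitrogen, and C8 is a methylene end. C9 and C5, the two carbons that become bonded, are each attached to that same nitrogen, and C8 and O6 stand at the two ends of the path that runs from C8 through C9, the nitrogen and C5 to O6. The product `C[C@@:9]12[CH2:8][O:6][C@@H:5]1N2` is bicyclic, with two new rings sharing the C9-C5 bond: a three-membered ring of C9, C5 and the nitrogen, and a four-membered ring of C9, C5, O6 and C8. C9 now bears the methyl group, the nitrogen, C5 and C8; C5 bears the nitrogen, C9, O6 and one hydrogen; O6 is an ether oxygen between C5 and C8. Geometries from B3LYP-D3(BJ)/def2-SVP; on them electronic energies in the gas phase, barriers from the minimum at the reactant end of the path. This step's barrier is 99.6 kcal/mol at B3LYP/def2-SVP and 99.8 kcal/mol at B3LYP-D3(BJ)/def2-SVP: it moves by +0.2 kcal/mol. That move has a median of -0.4 kcal/mol in its class (118 steps computed alike) and runs from -0.9 kcal/mol to +0.4 kcal/mol in eight of ten: this step lies inside that span. A small median move, -0.4 kcal/mol: the allowance is what to mind; take the barrier at B3LYP/def2-SVP of a next step computed alike and add the median of its class; the barrier at B3LYP-D3(BJ)/def2-SVP should lie within 0.8 kcal/mol of that: eight of ten or more of the counted steps lay inside. For this step the sum of 99.6 kcal/mol and the median is 99.2 kcal/mol; the barrier at B3LYP-D3(BJ)/def2-SVP is 99.8 kcal/mol, 0.6 kcal/mol away, within the allowance; without the median the distance is 0.2 kcal/mol; here the barrier at B3LYP/def2-SVP taken as it is lies nearer than the sum. This step belongs to the 118 steps counted.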